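I begin with the bonds that form and break, and I set the whole step down first: `[Pd:4]([Br:6])([C@H:1](C(OC)=O)[CH2:3]c1cc(Cl)cc([C@@H]2[C@@H](c3c([nH]cn3)C)C2(C)C)c1)<-[C:2]1N(CCN1c1c(C)cc(C)cc1C)c1c(C)cc(cc1C)C>>[PdH:4]<-1(<-[C:2]2N(c3c(C)cc(cc3C)C)CCN2c2c(C)cc(cc2C)C)(<-[CH:3](=[CH:1]1C(=O)OC)c1cc(Cl)cc(c1)[C@@H]1[C@H](C1(C)C)c1nc[nH]c1C)[Br:6]`. In the drawing Pd4-H3 forms while C3-H3 breaks; C3 joins Pd4 as part of the bound alkene. The neural network potential OrbMol v2 produced both energies and geometries. Now I read the metal and what it carries. The ligands of Pd4 at the start include a dimesityl imidazolidinylidene carbene and bromide. The carbene carbon is C2, and the halide is Br6. C1 is the carbon held on the metal, and it carries a methyl ester. C3 is its neighbour, and it carries an aryl ring. That ring has a chlorine at one meta position and a cyclopropane at the other. The cyclopropane holds two methyl groups on one carbon and a methylimidazole on the next. I name the event before I go on. What happens here is the loss of a beta hydrogen from a palladium alkyl to the metal.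

The drawing leaves three things open for me. Does H3 already touch the metal at the start? The drawing leaves it out, but at the start H3 and C3 are already held by Pd4, an agostic contact. Which atoms stand opposite each other on the metal? On Pd4, C1 lies opposite C2 at the start and the former H3 opposite Br6 at the end, and no rearranged form was computed. How do the ester and the aryl ring sit across the new alkene? The bound alkene ends with its two groups on one side of the double bond.

Now I walk through the three points, and I watch the moving hydrogen first. C3-H3 is 1.21 Å before the step and 1.66 Å at the saddle. Pd4-H3 goes from 1.56 Å at the saddle to 1.53 Å after the step. Then I turn to the carbon that gives up H3. Before the step Pd4-C3 is 2.29 Å, at the saddle point 2.23 Å. I follow the other alkene carbon and the bond between the pair. Before the step Pd4-C1 is 2.04 Å, at the transition state 2.13 Å, after the step 2.24 Å. C1-C3 goes from 1.49 Å through 1.41 Å at the saddle point to 1.37 Å. I finish the geometry with the carbene, the halide and one angle. Before the step Pd4-C2 is 2.06 Å, at the transition state 2.03 Å, after the step 1.98 Å. Pd4-Br6 is 2.44 Å before the step, 2.49 Å in the transition structure and 2.55 Å after the step. The angle C1-Pd4-Br6 is 96° before the step, 93° in the transition state and 84° after the step.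

OrbMol v2 aims to copy ωB97M-V/def2-TZVPD, and a small network taught at this level on like steps corrected its electronic energies. I turn to the energies now. Values are gas-phase electronic energy, counted from the starting minimum, where nothing else is named. The step takes a climb of 3.1 kcal/mol in electronic energy to the saddle point. The path started from a single initial conformer. For the thermal picture I take 2.2 kcal/mol as the free energy of activation at 298 K and one atmosphere (low modes after Grimme). The correction enters the electronic energy only, and the thermal terms are the potential's own. I weigh the end of the step against its start. The end minus the start is 0.2 kcal/mol in electronic energy, too little to call one the lower. In free energy at 298 K, the end minus the start is 0.2 kcal/mol. Two remarks stay with these figures. One barrier of the step, forward or back, is near the error of the method. Zero-point energy is not part of the electronic energies, and a hydrogen moves in this step.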